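`Brc1ccc(/[CH:1]=[CH:6]/[CH2:3][SiH3:9])cc1`

Si9-C1 has to form and Si9-C3 has to break, and the drawing names the atoms involved: `Brc1ccc(/[CH:1]=[CH:6]/[CH2:3][SiH3:9])cc1>>Brc1ccc([C@H:1]([SiH3:9])[CH:6]=[CH2:3])cc1`.

The step drawn here, read from left to right, is a 1,3-silyl shift of an allylsilane.

What can be read off the structures alone? In the reactant, the silyl group stands on the methylene carbon C3. C3 is joined to C6, C6 is double-bonded to C1, and C1 carries the bromophenyl ring. In the product, silicon stands on C1, which keeps the ring and now bears four different groups, and the vinyl end runs from C6 to C3. C3-C6 rises to a double bond and C6-C1 drops to a single bond. The bromine stands on the ring, away from all the reacting atoms.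

That drawing leaves several things open. Does silicon let go of C3 before it is bound to C1, or do the two events share one saddle point? Is there an intermediate on the way? How does charge move as silicon travels from one carbon to the other? And what does the whole passage cost?

For the accounting of bonds, by bond order is meant the Wiberg bond order in the IAO basis, by charge the IAO charge, at B3LYP-D3(BJ)/def2-SVP. The question of an intermediate comes first: the path runs in one stage. At the saddle point, the optimised structure has Si9-C1 at 2.34 Å and Si9-C3 at 2.42 Å at the transition state. The two ends of the path supply the yardstick, with Si9-C3 at 1.91 Å at the reactant end of the path and Si9-C1 at 1.92 Å at the product end of the path.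

What has to be known next is how far each bond has come. The saddle point carries a bond order of 0.24 for Si9-C1 at the transition state and a bond order of 0.21 for Si9-C3. Measured along the whole change, Si9-C1 has covered 26% of the way to its product bond order, and Si9-C3 has covered 79% of the way to its product bond order. Si9-C3 is further along than Si9-C1 at the transition state. And the sequence over the full path? Along the path Si9-C3 changes before Si9-C1.

What of the three carbons that silicon crosses? Between them, the calculation has a bond order of 1.33 for C3-C6 at the transition state and a bond order of 1.21 for C6-C1.

Where, then, does the saddle point lie between the two ends? The transition state is central, and on average the two forming and breaking bonds stand at 53% of their change in bond order at the transition state.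

The charge question needs each atom at both points. Silicon has 0.63 e on Si9 at the reactant end of the path, and then 0.73 e on Si9 at the transition state. The receiving carbon has -0.15 e on C1 at the reactant end of the path, and then -0.27 e on C1 at the transition state.

Only now comes the cost. For the energies, what follows is free energy (harmonic, 1 M) at ωB97M-V/def2-TZVP on geometries from B3LYP-D3(BJ)/def2-SVP in the gas phase wherever nothing else is named, with each barrier counted from the minimum at the reactant end of the path. The passage over the saddle point requires a 47.5 kcal/mol barrier in free energy (harmonic, 1 M) above the minimum at the reactant end of the path at ωB97M-V/def2-TZVP//B3LYP-D3(BJ)/def2-SVP in the gas phase. Where does the step end? It closes with a 4.6 kcal/mol reaction energy in free energy (harmonic, 1 M) between the minima at the two ends of the path at ωB97M-V/def2-TZVP//B3LYP-D3(BJ)/def2-SVP in the gas phase.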